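`CCC(=O)[C@H:4]1[CH2:3][C:7](C(F)(F)F)=[N:5]1>>CCC(=O)/[CH:4]=[N:5]/[C:7](C(F)(F)F)=[CH2:3]`

`Fc1cccc([C@H:4]2[CH2:3][C:7](C(F)(F)F)=[N:5]2)c1>>Fc1cccc(/[CH:4]=[N:5]/[C:7](C(F)(F)F)=[CH2:3])c1`

One class holds both reactions shown: taken from left to right as drawn, either one is a four-electron ring opening of a 1-azetine.

The two reactions share one core. Each left-hand side is a four-membered ring of three carbon atoms and one nitrogen atom, with a carbon-nitrogen double bond in the ring and a trifluoromethyl group on the carbon of that double bond. Each right-hand side is an open-chain molecule in which that ring is gone. In the ring as drawn, C3 is a methylene carbon between C4 and C7, and N5 joins C7 to C4. In both the propanoyl member and the 3-fluorophenyl member, C3-C4 breaks. C3-C7 rises to a double bond, N5-C4 rises to a double bond, and C7-N5 drops to a single bond. On the right-hand side the atoms form a chain in the sequence C3, C7, N5, C4, with a methylene end at C3. The one group that is changed stands on C4, an atom whose bonds change, on both sides of each reaction. On the left, C4 is the ring carbon bonded to C3 and N5; on the right, it is the chain end double-bonded to N5. The propanoyl member has a propanoyl group there, attached through its carbonyl carbon. The 3-fluorophenyl member has a 3-fluorophenyl group there, attached through a carbon of the phenyl ring, with the fluorine atom meta to that carbon.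

One definition serves both members: right-hand side less left-hand side, taken between the reactant and the product, each at its lowest located minimum; neither the level nor the medium changes: each number is a reaction energy at B3LYP-D3(BJ)/def2-SVP in the gas phase; lower means further towards the negative; at 1.0 kcal/mol or less apart, two reaction energies are too close to call; the structures of reactants and products were optimised once, at B3LYP-D3(BJ)/def2-SVP, and their harmonic frequencies come from that level too; the zero-point-corrected energy of a molecule is its electronic energy together with what its harmonic vibrations hold at absolute zero. In electronic energy, -10.0 kcal/mol is computed as the reaction energy of the propanoyl member, -14.8 kcal/mol as that of the 3-fluorophenyl member; the 3-fluorophenyl member's reaction energy is the lower of the two, by 4.8 kcal/mol. The propanoyl member's reaction energy in the zero-point-corrected energy amounts to -10.7 kcal/mol, the 3-fluorophenyl member's to -15.4 kcal/mol; the two differ by 4.7 kcal/mol, with the 3-fluorophenyl member the lower. Run the 3-fluorophenyl member's reaction forwards and the propanoyl member's backwards, on paper: the energy of that exchange is the 3-fluorophenyl member's reaction energy less the propanoyl member's. Between electronic energy and the zero-point-corrected energy the shifts in reaction energy are -0.7 kcal/mol for the propanoyl member, -0.6 kcal/mol for the 3-fluorophenyl member; that takes the difference from -4.8 kcal/mol to -4.7 kcal/mol: a change of 0.1 kcal/mol. For this class the count runs over 313 pairs, which draw on 264 reactions: one reaction energy shifts by 0.9 kcal/mol and a pair's difference by 0.2 kcal/mol (median sizes); in eight pairs out of ten the difference changes by 0.3 kcal/mol at most; for the 232 pairs that can be ranked in electronic energy, the ranking in the zero-point-corrected energy is the same in 228, reversed in none and too close to call in 4; that count includes this pair. On a further pair from this class, the difference in electronic energy is kept as the estimate in the zero-point-corrected energy, with 0.3 kcal/mol either way covering eight cases out of ten; in 228 of the 232 ranked pairs the lower member stays the same; one reaction energy alone shifts by 0.9 kcal/mol in the median, at least double the 0.2 kcal/mol of a difference; the accuracy of the harmonic treatment is not what these counts test. Carried over unchanged, this pair's difference would be off by 0.1 kcal/mol, within the 0.3 kcal/mol allowed; and the 3-fluorophenyl member keeps the lower reaction energy from electronic energy to the zero-point-corrected energy.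

How often such an estimate holds was counted on some computed cases of the class; for further cases it may hold less often.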